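In `CC[CH:1]=[C:6]=O.CC(C)[CH:7]=[C:2]=O>>CC[C@H:1]1[C:6](=O)[C@H:7](C(C)C)[C:2]1=O`, the bonds that have to be made are C1-C2 and C6-C7, and no bond has to be broken outright. As drawn, from left to right, this step is a [2+2] cycloaddition of two ketenes to a cyclobutane-1,3-dione. On the left stand two separate ketenes. In the one, C1 carries an ethyl group and one hydrogen and is double-bonded to C6, and C6 is double-bonded to its oxygen. In the other, C7 carries an isopropyl group and one hydrogen and is double-bonded to C2, and C2 is double-bonded to its oxygen. On the right stands one molecule, built on a ring of four carbon atoms. The new bond C1-C2 joins the ethyl-bearing carbon of the one ketene to the oxygen-bearing carbon of the other. The new bond C6-C7 joins the oxygen-bearing carbon of the one to the isopropyl-bearing carbon of the other. C1-C6 drops to a single bond, and C7-C2 drops to a single bond. In the product, C6 and C2 are ketone carbons with no bond between them. C1 and C7 are likewise unbonded to each other, and each is drawn with a defined configuration. Both levels are run on one set of geometries, from B3LYP-D3(BJ)/def2-SVP; the energies are electronic, in the gas phase; each reaction energy is taken between the separate, relaxed molecules of the two sides. The reaction energy of this step is -25.1 kcal/mol at B3LYP/def2-SVP, -31.5 kcal/mol at B3LYP-D3(BJ)/def2-SVP: a shift of -6.4 kcal/mol. Within the class, over 52 counted steps, the shift has its median at -7.3 kcal/mol; -7.9 kcal/mol to -5.2 kcal/mol holds eight of ten; not among those counted, this step lies inside that span. As to a further step of the class, the class's rule gives that step's reaction energy at B3LYP-D3(BJ)/def2-SVP as the one at B3LYP/def2-SVP less 7.3 kcal/mol, with a margin of 2.1 kcal/mol, as far as that span reaches from the median; the margin tells how well the one level can stand in for the other in this class, not how accurate either is. This step by the rule: -25.1 kcal/mol less 7.3 kcal/mol comes to -32.4 kcal/mol, where B3LYP-D3(BJ)/def2-SVP gives -31.5 kcal/mol, a gap of 0.9 kcal/mol, inside the margin.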